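The forecaster thought first of a vinyl group hopping across an amidine. Let us put the structures up and see what that means. The reactant is `C=[CH:7]/[N:5]=[C:6](/C)[N:2](C)O`. C7, the inner carbon of the vinyl group, sits on the imine nitrogen N5. N5 is doubly bonded to C6, which carries a methyl group. C6 is singly bonded to N2, the nitrogen that bears a methyl group and a hydroxyl group. The products are `C=[CH:7][N:2](C)O` and `C[C:6]#[N:5]`. Reading one side against the other, N2-C7 forms, C7-N5 breaks and N2-C6 breaks. What remains of the middle of the molecule leaves as the nitrile, with the methyl group still on C6, and the methyl and hydroxyl groups stay on N2. The reacting atoms C7, N5, C6 and N2 close a ring of four atoms at the transition state.

Now the reasoning from the drawings alone. The forecaster reasoned that a shift through so small a ring should be costly, since the orbitals would overlap poorly there. It thought that two things would soften the cost. The lone pair on N2 was expected to reach toward C7 while N2 was still attached to C6, which should lend the passage a flavour of addition and then fragmentation. The forecaster argued also that the departing nitrile would be a very stable unit, so that the tightening between C6 and N5 should pay for the two bonds that loosen. The forecaster concluded that the barrier would lie under that of a purely forbidden shift. On the geometry, the forecaster reasoned that the compensation at C6 should keep the breaking bond to N2 only moderately stretched, while the new bond from N2 to C7 was expected to be still long. And the forecaster judged that the exchange of one single bond between carbon and nitrogen for another, and of an imine for a nitrile, should leave the energies of the two sides roughly level, so that the transition state would sit midway.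

We turn to the optimised saddle point, one bond at a time. We start with the new bond, and the structure has N2-C7 at 1.56 Å at the transition state, against N2-C7 at 1.38 Å at the product end of the path. The blind forecast of 2.10 Å for N2-C7 at the transition state is 0.54 Å longer than the calculated value. Next we look at the bond that ties N2 to the amidine carbon. It begins as N2-C6 at 1.38 Å at the reactant end of the path, and the calculation finds N2-C6 at 1.55 Å at the transition state. For this bond, the forecast of 1.90 Å for N2-C6 is 0.35 Å longer than the calculated value. The third side of the ring is the one that releases the vinyl carbon, and here N2-C6 at the transition state, 1.55 Å, is shorter than C7-N5, 2.01 Å.

How high does all this stand? A word on conventions before the energy: unless something else is named, an energy here is an electronic energy at ωB97M-V/def2-TZVP on geometries from B3LYP-D3(BJ)/def2-SVP in the gas phase, and a barrier is counted from the minimum at the reactant end of the path. The climb to the four-membered ring comes out as a barrier in electronic energy above the minimum at the reactant end of the path at ωB97M-V/def2-TZVP//B3LYP-D3(BJ)/def2-SVP in the gas phase that comes to 64.9 kcal/mol. Set against that, the blind forecast of 35.0 kcal/mol for the barrier in electronic energy above the minimum at the reactant end of the path at ωB97M-V/def2-TZVP//B3LYP-D3(BJ)/def2-SVP in the gas phase lies 29.9 kcal/mol under the calculated value. Across the whole step we get a reaction energy in electronic energy between the minima at the two ends of the path at ωB97M-V/def2-TZVP//B3LYP-D3(BJ)/def2-SVP in the gas phase that comes to 0.6 kcal/mol.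

What is left on the board is the question of where along the path the saddle point lies, and for that we need bond orders; the charges are IAO charges and the bond orders are of Wiberg's kind, in the IAO basis, at B3LYP-D3(BJ)/def2-SVP. Bond by bond, N2-C7 has made 72% of its change in bond order at the transition state, and C7-N5 has made 67% of its change in bond order. On the amidine side, N2-C6 has made 36% of its change in bond order. We also note that on average the three forming and breaking bonds stand at 58% of their change in bond order. On the position along the path, the blind forecast that the transition state would be central holds: this is a central transition state.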